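`C[Si:4](C)(C)[N:9]1CC[C:2]1=[O:1]`

The silicon atom Si4 carries three methyl groups and sits on the ring nitrogen N9. Next to N9 stands the ring carbon C2, which bears O1 as a carbonyl oxygen. The ring of the drawn reactant has four members. The step as drawn is `C[Si:4](C)(C)[N:9]1CC[C:2]1=[O:1]>>C[Si:4](C)(C)[O:1][C:2]1=[N:9]CC1`.

The step drawn here, read from left to right, is a 1,3-shift of a silyl group from nitrogen to oxygen.

Which bonds change? Si4-O1 forms. Si4-N9 breaks. N9-C2 rises to a double bond. C2-O1 drops to a single bond.

The forecaster pictured Si4 expanding its coordination to take up O1. The forecaster reasoned that Si4 can accept O1 before it releases N9, so Si4-O1 should develop ahead of Si4-N9.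

The forecaster expected an uphill step: the silicon-oxygen bond would be stronger than the silicon-nitrogen bond but would not pay for the carbon-nitrogen double bond inside the ring. An uphill step should place its transition state late, on the product side. That uphill character was also expected to push the barrier upward. A single stage was expected, with no intermediate.

Now the path itself, from the reactant end. The level is B3LYP-D3(BJ)/def2-SVP in the gas phase and the energies are given in electronic energy, unless something else is named; a barrier is counted from the minimum at the reactant end of the path. By bond order is meant the Wiberg bond order in the IAO basis, by charge the IAO charge. Start at silicon, with Si4-O1 and Si4-N9. 1% into the stretch of the path in which the bonds change, the electronic energy at B3LYP-D3(BJ)/def2-SVP in the gas phase stands at 14.0 kcal/mol above the minimum at the reactant end of the path; Si4-O1 is 2.74 Å long (bond order 0.04), Si4-N9 is 1.84 Å long (0.74).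

Where does the transition state lie? The transition state lies at 51% of the stretch of the path in which the bonds change. The bonds to read there are again Si4-O1 and Si4-N9. 51% into the stretch of the path in which the bonds change, the electronic energy at B3LYP-D3(BJ)/def2-SVP in the gas phase stands at 38.8 kcal/mol above the minimum at the reactant end of the path; Si4-O1 is 2.06 Å long (bond order 0.37), Si4-N9 is 2.16 Å long (0.41). At 51% of that stretch the path is not yet at its end: the energy there lies 26.4 kcal/mol above the minimum at the product end of the path. The calculation finds a 12.4 kcal/mol reaction energy in electronic energy between the minima at the two ends of the path at B3LYP-D3(BJ)/def2-SVP in the gas phase.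

How high is the top of the path? The calculation gives a barrier of 38.8 kcal/mol in electronic energy above the minimum at the reactant end of the path at B3LYP-D3(BJ)/def2-SVP in the gas phase. Beside it stands a barrier of 34.9 kcal/mol in electronic energy above the minimum at the reactant end of the path at ωB97M-V/def2-TZVP//B3LYP-D3(BJ)/def2-SVP in the gas phase. The blind forecast of 28.0 kcal/mol for the barrier in electronic energy above the minimum at the reactant end of the path at B3LYP-D3(BJ)/def2-SVP in the gas phase was 10.8 kcal/mol too low.

Do Si4-O1 and Si4-N9 change one after the other? The blind forecast that Si4-O1 would change before Si4-N9 along the path does not hold: along the path Si4-O1 and Si4-N9 change together. Si4-O1 is half changed at 48% of the stretch of the path in which the bonds change, and Si4-N9 is half changed at 51% of that stretch.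

As for the position of the transition state, the blind forecast that the transition state would be late does not hold: judged by how far the bond changes have come, the transition state is central.

And the shape of the path? The forecast that the path would run in one stage holds: the path runs in one stage.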